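`Cc1ccc(/[N:1]=[CH:8]/[CH:6]=[CH:7]\[O:9][C:2](C)=O)cc1`

N1-C2 forms in the reaction `Cc1ccc(/[N:1]=[CH:8]/[CH:6]=[CH:7]\[O:9][C:2](C)=O)cc1>>Cc1ccc([N:1]([C:2](C)=O)/[CH:8]=[CH:6]\[CH:7]=[O:9])cc1`. O9-C2 breaks in the same step. The step drawn here, read from left to right, is a 1,5-shift of an acyl group from oxygen to nitrogen. The reactant, `C[C:2](=O)[O:9]/[CH:7]=[CH:6]\[CH:8]=[N:1]\c1ccc(C)cc1`, is an enol acetate and an imine in one molecule. Its oxygen O9 links the acetyl carbon C2 to C7, and a cis carbon-carbon double bond joins C7 to C6. C6 is singly bonded to C8, which is the imine carbon, and N1 is the imine nitrogen. Each of C6, C7 and C8 carries one hydrogen. N1 has two neighbours, C8 and a carbon of a para-methylphenyl ring. C2 is a carbonyl carbon that carries a methyl group and a doubly bonded oxygen beside its bond to O9. The five atoms N1, C8, C6, C7 and O9 form the open chain whose two ends are the reacting heteroatoms. The product, `C[C:2](=O)[N:1](/[CH:8]=[CH:6]\[CH:7]=[O:9])c1ccc(C)cc1`, is an amide and an aldehyde in one molecule. N1 now has three neighbours, C2, C8 and the ring carbon, each by a single bond, and C2 is the carbonyl carbon of the amide. C7 is the aldehyde carbon, and O9 is its carbonyl oxygen, with C7 as its sole neighbour. Along the chain, N1-C8 drops to a single bond, C8-C6 rises to a double bond, drawn cis, C6-C7 drops to a single bond and C7-O9 rises to a double bond. A reaction energy is the difference between the reactant and the product, each at its lowest located minimum; the geometries come from B3LYP-D3(BJ)/def2-SVP and stay the same at both levels; the comparison is of electronic energies in the gas phase. This step's reaction energy is -6.3 kcal/mol at B3LYP-D3(BJ)/def2-SVP and -5.2 kcal/mol at ωB97M-V/def2-TZVP: a shift of +1.1 kcal/mol. For this class (156 counted steps), the shift has its median at +2.6 kcal/mol; +0.7 kcal/mol to +3.4 kcal/mol holds eight of ten; among those counted, this step lies inside that span. For a further step of this class, its reaction energy at B3LYP-D3(BJ)/def2-SVP plus 2.6 kcal/mol stands for the one at ωB97M-V/def2-TZVP; 1.9 kcal/mol is the margin, that span's farthest reach from its median; such a margin covers the move from one level to the other and says nothing of the error left at the second. Applied to this step, the rule turns -6.3 kcal/mol into -3.7 kcal/mol (plus 2.6 kcal/mol); the calculation at ωB97M-V/def2-TZVP has -5.2 kcal/mol, a gap of 1.5 kcal/mol, inside the margin.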